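The question: by what path does `c1coc(-[c:13]2[cH:8][cH:4][c:5]([O:11][CH2:7][CH:6]=[CH2:10])[cH:1][cH:3]2)n1>>c1coc([C:13]2=[CH:8][C@@H:4]([CH2:10][CH:6]=[CH2:7])[C:5](=[O:11])[CH:1]=[CH:3]2)n1` run, and how high is its barrier?

O11 sits on the ring carbon C5 and carries the allyl group through C7, and C6-C10 is the double bond of that group. C4 is a ring carbon next to C5 and bears a hydrogen. C13, across the benzene ring from C5, bears the oxazole ring. As drawn, C4-C10 forms and O11-C7 breaks. C5-O11 rises to a double bond and C7-C6 rises to a double bond, while C6-C10 drops to a single bond. The step drawn here, read from left to right, is a Claisen-type [3,3]-sigmatropic rearrangement of an allyl vinyl or allyl aryl ether, sulfide or amine. The six atoms C4, C5, O11, C7, C6 and C10 form the chair ring of the transition state.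

The forecaster reasoned that both bond changes would share a single transition state, so that the path should run in one stage. The forecaster reasoned that the climb would pay for disrupting the benzene ring, and that the developing carbonyl and the new carbon-carbon bond would repay only part of it. It expected the oxazole ring on C13 to change that barrier only a little. The forecaster reasoned that O11-C7 would run ahead of C4-C10. It thought O11-C7 would be the weaker bond with a stable aryloxy fragment to help it, and that forming C4-C10 would disturb the pi system of the ring. The forecaster judged that the dienone would lie high in energy, so that the transition state should be central.

For the energies, unless something else is named, barriers are counted from the minimum at the reactant end of the path and given in electronic energy, in the gas phase, at B3LYP-D3(BJ)/def2-SVP. For the bonds, the charges are IAO charges and the bond orders are of Wiberg's kind, in the IAO basis.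

The bonds to watch are O11-C7 and C4-C10. At 26% of the stretch of the path in which the bonds change, the electronic energy at B3LYP-D3(BJ)/def2-SVP in the gas phase is 26.7 kcal/mol above the minimum at the reactant end of the path, with C4-C10 at 2.48 Å (bond order 0.12), O11-C7 at 1.81 Å (0.63).

Where does the transition state lie? The transition state lies at 54% of the stretch of the path in which the bonds change. The blind forecast that the transition state would be central holds: the two forming and breaking bonds have made 55% of their change in bond order at the transition state, on average: by that measure (under 40% early, over 60% late) it is central; where it lies on the way, in per cent of the stretch, is another measure.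

How high is the barrier? The calculation gives a 40.0 kcal/mol barrier at ωB97M-V/def2-TZVP//B3LYP-D3(BJ)/def2-SVP in the gas phase, in electronic energy, above the minimum at the reactant end of the path. The path's own maximum comes as a 34.0 kcal/mol barrier at B3LYP-D3(BJ)/def2-SVP in the gas phase, in electronic energy, above the minimum at the reactant end of the path. The blind forecast of 32.0 kcal/mol for the barrier in electronic energy above the minimum at the reactant end of the path at B3LYP-D3(BJ)/def2-SVP in the gas phase proved 2.0 kcal/mol too low, which counts as a hit.

Do O11-C7 and C4-C10 change together or one after the other? The blind forecast that O11-C7 would change before C4-C10 along the path holds: along the path O11-C7 changes before C4-C10. In figures, O11-C7 has made half of its change by 38% of the stretch of the path in which the bonds change, and C4-C10 has made half of its change by 63% of that stretch. On the form of the path, the blind forecast that the path would run in one stage holds: along the path the bonds change in one stage.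

On the descent, the bonds to look at are again C4-C10 and O11-C7. At 99% of the stretch of the path in which the bonds change, the electronic energy at B3LYP-D3(BJ)/def2-SVP in the gas phase is 19.4 kcal/mol above the minimum at the reactant end of the path, with C4-C10 at 1.64 Å (bond order 0.87), O11-C7 at 2.54 Å (0.04). From the point at 99% of that stretch the energy has 6.7 kcal/mol yet to fall to the minimum at the product end of the path. The step has a 12.7 kcal/mol reaction energy at B3LYP-D3(BJ)/def2-SVP in the gas phase, in electronic energy, between the minima at the two ends of the path.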